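The question: which bonds change, in what sequence and over what barrier, in the step `O=[c:6]1[o:3][n:5][c:9](-[c:1]2cccc(-c3ccc(Br)cc3)c2)[o:8]1>>O=[C:6]=[O:3].Brc1ccc(-c2ccc[c:1]([N:5]=[C:9]=[O:8])c2)cc1`?

The ring of `O=[c:6]1[o:3][n:5][c:9](-[c:1]2cccc(-c3ccc(Br)cc3)c2)[o:8]1` has five members. C6 carries the exocyclic carbonyl oxygen and sits between the ring oxygens O3 and O8. O3 is bonded to N5, and N5 to C9. C9 closes the ring through O8 and carries the biaryl group through C1, a carbon of the benzene ring that also bears the bromophenyl group. Comparing the two sides of the drawing, C1-N5 forms, while C1-C9, N5-O3 and C6-O8 break. O3 and C6 leave as carbon dioxide `O=C=O`, and N5, C9 and O8 stay on C1 in the isocyanate `O=C=Nc1cccc(-c2ccc(Br)cc2)c1`.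

The step drawn here, read from left to right, is a loss of carbon dioxide from a dioxazolone to an isocyanate (the Lossen type).

The forecaster reasoned that the ring would lose carbon dioxide through stretching of N5-O3 and C6-O8. It thought that C1 would have a reason to leave C9 only once N5 had become electron-deficient. C6-O8 was therefore expected to loosen before C1-C9 broke. The forecaster pictured the aryl shift as a second stage beyond the single transition state. The transition state should lie near the middle of the carbon dioxide loss. The forecaster judged that the barrier would be typical of such ring fragmentations.

Now to the calculation. For the numbers that follow, unless something else is named, an energy here is an electronic energy at B3LYP-D3(BJ)/def2-SVP in the gas phase, and a barrier is counted from the minimum at the reactant end of the path. Charges are IAO charges and bond orders are Wiberg bond orders in the IAO basis.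

Take C6-O8 and N5-O3 on the climb. 24% into the stretch of the path in which the bonds change, the electronic energy at B3LYP-D3(BJ)/def2-SVP in the gas phase stands at 37.7 kcal/mol above the minimum at the reactant end of the path; C1-N5 is 2.26 Å long (bond order 0.06), C1-C9 is 1.51 Å long (0.92), N5-O3 is 1.75 Å long (0.61), C6-O8 is 1.94 Å long (0.38).

Where does the transition state lie? The transition state lies at 35% of the stretch of the path in which the bonds change.

How far has each bond come at that saddle point? At the transition state, N5-O3 is further along than C1-N5, and at the transition state, C6-O8 is further along than C1-C9. On its position, the blind forecast that the transition state would be central holds: judged by how far the bond changes have come, the transition state is central.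

As for the height, the calculation gives a barrier in electronic energy above the minimum at the reactant end of the path at B3LYP-D3(BJ)/def2-SVP in the gas phase that comes to 42.2 kcal/mol. Beside it stands a barrier in electronic energy above the minimum at the reactant end of the path at ωB97M-V/def2-TZVP//B3LYP-D3(BJ)/def2-SVP in the gas phase that comes to 45.0 kcal/mol. The blind forecast of 31.0 kcal/mol for the barrier in electronic energy above the minimum at the reactant end of the path at B3LYP-D3(BJ)/def2-SVP in the gas phase lies 11.2 kcal/mol under the calculated value.

Do the bonds change together or one after the other? Along the path C1-C9 lags behind N5-O3, and along the path C1-N5 lags behind C6-O8. Bond by bond, C6-O8 reaches half of its change at 19% of the stretch of the path in which the bonds change, and N5-O3 reaches half of its change at 29% of that stretch. The blind forecast that C6-O8 would change before C1-C9 along the path holds: along the path C6-O8 changes before C1-C9.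

The shape of the path is the next point of the answer. The forecast that the path would run in two stages does not hold: the path has a single stage.

Now the bonds at C1. C1-N5 reaches half of its change at 60% of the stretch of the path in which the bonds change, and C1-C9 reaches half of its change at 60% of that stretch.

Look at C1-N5 and C1-C9 once more on the far side of the saddle point. 74% into the stretch of the path in which the bonds change, the electronic energy at B3LYP-D3(BJ)/def2-SVP in the gas phase stands at 5.6 kcal/mol above the minimum at the reactant end of the path; C1-N5 is 1.58 Å long (bond order 0.77), C1-C9 is 1.79 Å long (0.28), N5-O3 is 2.55 Å long (0.00), C6-O8 is 2.49 Å long (0.02).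

At 74% of that stretch the path is not yet at its end: the energy there lies 49.7 kcal/mol above the minimum at the product end of the path. The whole step has a reaction energy of -44.1 kcal/mol in electronic energy between the minima at the two ends of the path at B3LYP-D3(BJ)/def2-SVP in the gas phase.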